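Asked is how high the barrier of the step `C[SiH:8](C)[O:6]/[CH:4]=[CH:9]\[C:2](C1CC1)=[O:1]>>C[SiH:8](C)[O:1]/[C:2](C1CC1)=[CH:9]\[CH:4]=[O:6]` lies at each level of theory, and how far those numbers differ.

O1-Si8 forms and O6-Si8 breaks. C2-C9 rises to a double bond and C4-O6 rises to a double bond, while O1-C2 drops to a single bond and C9-C4 drops to a single bond. The chain O1, C2, C9, C4, O6 links the two oxygens, and Si8 carries two methyl groups and a hydrogen on both sides of the arrow. C2 keeps its cyclopropyl group throughout, and C4 keeps its hydrogen. As drawn, from left to right, this step is a 1,5-shift of a silyl group between the two oxygens of a silyl enol ether of a 1,3-dicarbonyl compound.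

What stands open can be put in three questions. How high is the saddle point above the reactant? How far apart do the levels place it? And what energy separates the two sides of the step?

The saddle point and the minima on both sides were optimised at B3LYP-D3(BJ)/def2-SVP, and every other level here is a single point on those geometries. The level is B3LYP-D3(BJ)/def2-SVP in the gas phase and the energies are given in electronic energy, unless something else is named; a barrier is counted from the reactant at its lowest located minimum.

Begin with the level of the geometries, which gives the step a barrier in electronic energy above the reactant at its lowest located minimum at B3LYP-D3(BJ)/def2-SVP in the gas phase that comes to 7.4 kcal/mol. Now the basis set alone is exchanged, and the single point carries a barrier in electronic energy above the reactant at its lowest located minimum at B3LYP-D3(BJ)/6-31G(d)//B3LYP-D3(BJ)/def2-SVP in the gas phase that comes to 6.6 kcal/mol. Keeping that basis set and turning to another method, the calculation arrives at a barrier in electronic energy above the reactant at its lowest located minimum at M06-2X/6-31G(d)//B3LYP-D3(BJ)/def2-SVP in the gas phase that comes to 7.2 kcal/mol. Next comes a barrier in electronic energy above the reactant at its lowest located minimum at PBE0-D3(BJ)/def2-TZVP//B3LYP-D3(BJ)/def2-SVP in the gas phase that comes to 6.6 kcal/mol. Two levels remain, and the first of them yields a barrier in electronic energy above the reactant at its lowest located minimum at ωB97M-V/def2-TZVP//B3LYP-D3(BJ)/def2-SVP in the gas phase that comes to 7.4 kcal/mol. The last single point brings a barrier in electronic energy above the reactant at its lowest located minimum at ωB97X-D/6-311+G(d,p)//B3LYP-D3(BJ)/def2-SVP in the gas phase that comes to 9.3 kcal/mol.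

Now the two sides of the step, taken in the same order of levels. The level of the geometries assigns the step a reaction energy in electronic energy between the separate, relaxed molecules of the two sides at B3LYP-D3(BJ)/def2-SVP in the gas phase that comes to 0.5 kcal/mol. With the basis set exchanged, the calculation has a reaction energy in electronic energy between the separate, relaxed molecules of the two sides at B3LYP-D3(BJ)/6-31G(d)//B3LYP-D3(BJ)/def2-SVP in the gas phase that comes to 0.4 kcal/mol. The other method on that basis set yields a reaction energy in electronic energy between the separate, relaxed molecules of the two sides at M06-2X/6-31G(d)//B3LYP-D3(BJ)/def2-SVP in the gas phase that comes to 0.9 kcal/mol. Next stands a reaction energy in electronic energy between the separate, relaxed molecules of the two sides at PBE0-D3(BJ)/def2-TZVP//B3LYP-D3(BJ)/def2-SVP in the gas phase that comes to 0.9 kcal/mol. The fifth level carries a reaction energy in electronic energy between the separate, relaxed molecules of the two sides at ωB97M-V/def2-TZVP//B3LYP-D3(BJ)/def2-SVP in the gas phase that comes to 1.3 kcal/mol. The sixth closes the series with a reaction energy in electronic energy between the separate, relaxed molecules of the two sides at ωB97X-D/6-311+G(d,p)//B3LYP-D3(BJ)/def2-SVP in the gas phase that comes to 1.0 kcal/mol.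

How far does each single point stand from the level of the geometries? Take the barrier again, level by level. For the exchanged basis set, going from B3LYP-D3(BJ)/def2-SVP to B3LYP-D3(BJ)/6-31G(d)//B3LYP-D3(BJ)/def2-SVP, in electronic energy in the gas phase, moves the barrier, counted from the reactant at its lowest located minimum, by 0.8 kcal/mol, which counts as about the same. Turning to the other method on that basis set, going from B3LYP-D3(BJ)/def2-SVP to M06-2X/6-31G(d)//B3LYP-D3(BJ)/def2-SVP, in electronic energy in the gas phase, moves the barrier, counted from the reactant at its lowest located minimum, by 0.1 kcal/mol, which counts as about the same. For the next level in the series, going from B3LYP-D3(BJ)/def2-SVP to PBE0-D3(BJ)/def2-TZVP//B3LYP-D3(BJ)/def2-SVP, in electronic energy in the gas phase, moves the barrier, counted from the reactant at its lowest located minimum, by 0.8 kcal/mol, which counts as about the same. At the fifth, going from B3LYP-D3(BJ)/def2-SVP to ωB97M-V/def2-TZVP//B3LYP-D3(BJ)/def2-SVP, in electronic energy in the gas phase, moves the barrier, counted from the reactant at its lowest located minimum, by 0.0 kcal/mol, which counts as about the same. And at the sixth, going from B3LYP-D3(BJ)/def2-SVP to ωB97X-D/6-311+G(d,p)//B3LYP-D3(BJ)/def2-SVP, in electronic energy in the gas phase, raises the barrier, counted from the reactant at its lowest located minimum, by 1.9 kcal/mol.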